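Here is today's step, as drawn: `C[C:5](C)=[N+:2]=[N-:7].O=[N+]([O-])c1ccc([C:4](c2ccccc2)=[S:6])cc1>>C[C:5]1(C)[N:2]=[N:7][C@@:4](c2ccccc2)(c2ccc([N+](=O)[O-])cc2)[S:6]1`. What sits at the atoms that react? You see two methyl groups on C5, and on C4 you see a phenyl ring and a second benzene ring that carries a nitro group para to C4. As drawn, from left to right, this step is a 1,3-dipolar cycloaddition of a diazo compound to a thiocarbonyl group. The other way round in which these two partners could join is not computed here, so this calculation says nothing on which way round is preferred.

Now, what is each molecule? On the left you have the diazo compound: C5 is double-bonded to N2, N2 carries a formal positive charge and is double-bonded to N7, and N7, at the end of the chain, carries a formal negative charge. Its partner is the thiocarbonyl compound, in which C4 is double-bonded to S6 and S6 has no other neighbour. And on the right? You find one molecule, a five-membered ring made of C5, N2, N7, C4 and S6. Which bonds are new? C5-S6 forms, and N7-C4 forms. What is gone? No pair of atoms parts company, yet C5-N2 drops to a single bond, and S6-C4 drops to a single bond. Inside the ring, N2 and N7 are joined by a double bond, and both nitrogens are drawn uncharged. C4 now bears four different groups, and the product is drawn with one definite configuration there.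

A reaction energy is the difference between the separate, relaxed molecules of the two sides; one set of geometries, optimised at B3LYP-D3(BJ)/def2-SVP, serves both levels; all energies are electronic energies in the gas phase. At M06-2X/def2-TZVP this step's reaction energy is -31.6 kcal/mol; at ωB97M-V/def2-TZVP it is -36.7 kcal/mol; the shift is -5.1 kcal/mol. For this class (71 counted steps), the shift has a median of -3.3 kcal/mol, eight of ten from -4.0 kcal/mol to -2.6 kcal/mol; not among those counted, this step lies under that span. Given a further step of the class, the estimate of the reaction energy at ωB97M-V/def2-TZVP is the value at M06-2X/def2-TZVP less 3.3 kcal/mol; 0.7 kcal/mol is the margin (how far that span reaches from its median); it is the shift's spread that the margin measures: how near either level comes to the true value is another matter. For this step the rule yields -31.6 kcal/mol less 3.3 kcal/mol, that is -34.9 kcal/mol, against -36.7 kcal/mol at ωB97M-V/def2-TZVP, a gap of 1.8 kcal/mol, outside the margin.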